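`BrC1(Br)C[C:1](=[S:9])C1.Clc1ccc([C:10](=[O:5])[O:7][OH:4])cc1`

Study notes, oxygen transfer to sulfur. One partner is a ring of four carbons, with two bromines on a single ring carbon. C1 is the ring carbon not bonded to that one, with a methylene group on either side, and it carries S9 through a double bond. The other partner has a benzene ring on C10, with a chlorine para to it. C10 carries O5 through a double bond and O7 through a single bond, O7 is joined to O4, and O4 carries H4. The reaction as drawn: `BrC1(Br)C[C:1](=[S:9])C1.Clc1ccc([C:10](=[O:5])[O:7][OH:4])cc1>>BrC1(Br)C[C:1](=[S:9]=[O:4])C1.Clc1ccc([C:10]([OH:5])=[O:7])cc1`.

As drawn, from left to right, this step is an oxidation of a thiocarbonyl compound at sulfur to a sulfine (a thiocarbonyl oxide) by a peracid.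

Reading the two sides against each other: S9-O4 forms and H4-O5 forms, while O4-H4 breaks and O4-O7 breaks. O7-C10 rises to a double bond and C10-O5 drops to a single bond. So O4 ends up on S9, H4 ends up on O5, and O7 becomes the carbonyl oxygen of the acid.

The forecaster reasoned that S9 would attack O4 as a nucleophile. It reasoned that a sulfur so rich in electrons should face a low barrier. The forecaster expected an early transition state because the step should be strongly exothermic. It assumed that O4-O7 and S9-O4 would change together. It expected H4 to cross to O5 only once the transition state lay behind. The forecaster pictured a path in two stages: the oxygen handed over, then the proton moved.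

Now to the calculation. The setting, unless another is named: electronic energy, B3LYP-D3(BJ)/def2-SVP, the gas phase, with a barrier measured from the complex of the two partners. The bond orders are of Wiberg's kind, in the IAO basis.

Keep an eye on S9-O4 and O4-O7 throughout: once 3% of the stretch of the path in which the bonds change lies behind, the electronic energy at B3LYP-D3(BJ)/def2-SVP in the gas phase has come to 7.2 kcal/mol above the complex of the two partners; S9-O4 measures 2.51 Å (bond order 0.10), H4-O5 measures 1.74 Å (0.10), O4-H4 measures 0.99 Å (0.74), O4-O7 measures 1.49 Å (0.88).

Where does the transition state lie? The transition state comes at 43% of the stretch of the path in which the bonds change. The saddle point carries a 21.7 kcal/mol barrier at ωB97M-V/def2-TZVP//B3LYP-D3(BJ)/def2-SVP in the gas phase, in electronic energy, above the complex of the two partners. The path's own figure is a 14.0 kcal/mol barrier at B3LYP-D3(BJ)/def2-SVP in the gas phase, in electronic energy, above the complex of the two partners. The blind forecast of 10.0 kcal/mol for the barrier in electronic energy above the complex of the two partners at B3LYP-D3(BJ)/def2-SVP in the gas phase turned out 4.0 kcal/mol too low. The blind forecast that the transition state would be early holds: at the transition state the four forming and breaking bonds stand, on average, at 28% of their change in bond order; under 40% counts as early and over 60% as late, so it is early; the per cent of the stretch measures something else, the place on the way.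

Do the bonds change together or one after the other? Along the path O4-H4 lags behind S9-O4. Along the path O4-O7 changes before H4-O5. For S9-O4 and O4-O7, the blind forecast that the two bonds would change together along the path is left without a verdict here. Taking the two bonds of the proton as a pair, along the path H4-O5 and O4-H4 change together. Now the overall shape of the path: the blind forecast that the path would run in two stages does not hold: along the path the bonds change in one stage.

Beyond the saddle point, look at H4-O5 and O4-H4: once 76% of the stretch of the path in which the bonds change lies behind, the electronic energy at B3LYP-D3(BJ)/def2-SVP in the gas phase has come to 6.4 kcal/mol above the complex of the two partners; S9-O4 measures 1.80 Å (bond order 0.87), H4-O5 measures 1.52 Å (0.25), O4-H4 measures 1.09 Å (0.60), O4-O7 measures 2.15 Å (0.15). From the point at 76% of that stretch the energy has 52.8 kcal/mol yet to fall to the minimum at the product end of the path. Overall the calculation has a -46.4 kcal/mol reaction energy at B3LYP-D3(BJ)/def2-SVP in the gas phase, in electronic energy, between the minima at the two ends of the path. A basis as small as def2-SVP describes oxidised sulfur poorly. This step's reaction energy is better taken from ωB97M-V/def2-TZVP, which on the same geometries gives -55.4 kcal/mol.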